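`CO[c:5]1o[cH:4][cH:7][cH:3]1.FC(F)[CH:1]=[O:9]>>CO[C@:5]12O[C@H:4]([CH:7]=[CH:3]1)[C@H:1](C(F)F)[O:9]2`

`CO[c:5]1o[cH:4][cH:7][cH:3]1.c1coc([CH:1]=[O:9])n1>>CO[C@@:5]12O[C@@H:4]([CH:7]=[CH:3]1)[C@@H:1](c1ncco1)[O:9]2`

One class holds both reactions shown: taken from left to right as drawn, either one is a hetero-Diels-Alder reaction of a diene with a heterodienophile.

Common to both reactions is the furan on the left-hand side, with its methoxy group on C5 and its ring oxygen between C5 and C4; beside it stands an aldehyde, whose carbonyl carbon is C1 and whose carbonyl oxygen is O9. The right-hand side of each reaction holds one bridged bicyclic molecule. It has two bonds that the left-hand side lacks: C4-C1 and C5-O9 form. Gone are the double bonds of C1-O9, C4-C7 and C3-C5: each drops to a single bond. C7-C3 rises to a double bond. C1, C4, C7, C3, C5 and O9 now make up a ring of six atoms, and the furan oxygen spans C4 and C5 as a bridge. The one group that is changed is a difluoromethyl group in the difluoromethyl member and an oxazol-2-yl ring, bonded through its carbon between nitrogen and oxygen, in the oxazol-2-yl member. On each side that group sits on C1 itself, an atom whose bonds change: on the left-hand side the carbonyl carbon, on the right-hand side a ring carbon bonded to C4 and O9.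

What is compared throughout is the electronic reaction energy in the gas phase; the structures of reactants and products were optimised once, at B3LYP-D3(BJ)/def2-SVP, and both levels use them; which member has the lower, that is the more negative, reaction energy is said only for differences above 1.0 kcal/mol; both reaction energies are defined alike: the difference between the separate, relaxed molecules of the two sides, with the left-hand side subtracted.

At B3LYP/def2-SVP the reaction energy of the difluoromethyl member is -2.0 kcal/mol and that of the oxazol-2-yl member 6.4 kcal/mol; the difference comes to 8.4 kcal/mol, and the lower value belongs to the difluoromethyl member.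

The reaction energies at B3LYP-D3(BJ)/def2-SVP are -8.4 kcal/mol (the difluoromethyl member) and -0.5 kcal/mol (the oxazol-2-yl member): the difluoromethyl member is lower in reaction energy by 7.9 kcal/mol.

The difference, the oxazol-2-yl member's reaction energy less the difluoromethyl member's, is what a formal exchange would cost or give: the oxazol-2-yl member's reaction forwards together with the difluoromethyl member's backwards.

The difluoromethyl member's reaction energy shifts by -6.4 kcal/mol between B3LYP/def2-SVP and B3LYP-D3(BJ)/def2-SVP; the oxazol-2-yl member's shifts by -6.9 kcal/mol; that takes the difference from +8.4 kcal/mol to +7.9 kcal/mol: a change of 0.5 kcal/mol.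

From 1,358 reactions of this class 1,499 pairs were formed and counted: the median sizes are 6.8 kcal/mol for the shift of a reaction energy and 0.4 kcal/mol for the change of a difference; in eight pairs out of ten the change stays at 1.3 kcal/mol or less; 1,148 pairs can be ranked at B3LYP/def2-SVP, and at B3LYP-D3(BJ)/def2-SVP the ranking is unchanged in 1,013, reversed in 6 and lost, as too close, in 129; this pair is one of the pairs counted for the class.

Looking ahead to the next pair of this class, the difference at B3LYP/def2-SVP serves as the estimate at B3LYP-D3(BJ)/def2-SVP, to within 1.3 kcal/mol eight times out of ten; the ranking is kept in 1,013 of 1,148 ranked pairs; single reaction energies are shifted at least twice as much, 6.8 kcal/mol against 0.4 kcal/mol in the median; what is measured is the change of level, not the error of either level.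

Carried over unchanged, this pair's difference would be off by 0.5 kcal/mol, within the 1.3 kcal/mol allowed; the difluoromethyl member stays the lower member, at B3LYP/def2-SVP and at B3LYP-D3(BJ)/def2-SVP.

How often such an estimate holds was counted on some computed cases of the class; for further cases it may hold less often.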